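`CC(C)[CH:5]=[O+:8][BH3-:6]`

Here is your step, and you are looking for the bond to be made, H6-C5, and the bond to be broken, B6-H6: `CC(C)[CH:5]=[O+:8][BH3-:6]>>CC(C)[CH2:5][O:8][BH2:6]`. The step drawn here, read from left to right, is a hydride shift from boron to carbon in the Lewis adduct of a borane and a carbonyl compound. What do you have on the left? It is the adduct of an aldehyde and borane, with O8 bound to B6. C5 carries the isopropyl group and one hydrogen of its own, and it is double-bonded to O8. O8 bears a formal positive charge; B6 bears a formal negative charge and three hydrogens, H6 among them. And on the right? You have a neutral isobutoxyborane with no formal charges on any atom. C5-O8 drops to a single bond. C5 now holds two hydrogens, the former H6 and the one it had on the left, and B6 has two hydrogens on it. By reaction energy is meant the difference between the reactant and the product, each at its lowest located minimum; the comparison is of electronic energies in the gas phase; the geometries come from B3LYP-D3(BJ)/def2-SVP and stay the same at both levels. For this step the calculation gives a reaction energy of -37.2 kcal/mol at B3LYP-D3(BJ)/def2-SVP and of -36.2 kcal/mol at B3LYP-D3(BJ)/def2-TZVP: the reaction energy shifts by +1.0 kcal/mol. In this class, with 253 steps counted, the shift has its median at +1.1 kcal/mol; +0.3 kcal/mol to +1.5 kcal/mol holds eight of ten; among those counted, this step lies inside that span. Given a further step of the class, add 1.1 kcal/mol to the value at B3LYP-D3(BJ)/def2-SVP, and the result estimates that step's reaction energy at B3LYP-D3(BJ)/def2-TZVP, give or take 0.8 kcal/mol, that span's farthest reach from its median; what the margin covers is the shift's spread among the counted steps, not the error of either level. This step by the rule: -37.2 kcal/mol plus 1.1 kcal/mol comes to -36.1 kcal/mol; at B3LYP-D3(BJ)/def2-TZVP the calculation gives -36.2 kcal/mol, a gap of 0.1 kcal/mol, inside the margin.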